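`CC(C)/[CH:3]=[S+:5]/[O-:8].c1coc([CH:4]=[CH2:6])n1>>CC(C)[C@@H:3]1[S:5][O:8][CH2:6][C@H:4]1c1ncco1`

`CC(C)/[CH:3]=[S+:5]/[O-:8].C[CH:4]=[CH2:6]>>CC(C)[C@H:3]1[S:5][O:8][CH2:6][C@@H:4]1C`

The pair shown is made of two reactions of a single class: from left to right as drawn, a 1,3-dipolar cycloaddition of a sulfine (a thiocarbonyl oxide) to an alkene each time.

The single change between the two drawings is the group on C4: an oxazol-2-yl group in the oxazol-2-yl member, a methyl group in the methyl member. On the left-hand side of each reaction stand two separate molecules. One is common to both members: the sulfine, with C3 double-bonded to S5, S5 bonded to O8, a positive formal charge on S5, a negative one on O8, and an isopropyl group on C3. The other is the alkene of that member, with a double bond between C4 and C6, and C6 is a methylene end. On the right-hand side stands one molecule without formal charges, built on a ring of five atoms: C3, S5, O8, C6 and C4 in that order round the ring. Two bonds form in both members: C3-C4 and O8-C6. C3-S5 drops to a single bond, and C4-C6 drops to a single bond. The changed group stands directly on C4 on both sides, an atom whose bonds change: on the left at one end of the double bond, on the right on a ring carbon bonded to C3 and C6. The oxazol-2-yl group is joined to C4 through the ring carbon between its oxygen and its nitrogen.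

A difference of 1.0 kcal/mol or less is too close to call; above that, the lower reaction energy is the more negative or less positive one; reactants and products keep their gas-phase structures, and the solvent model is applied to these in a single-point calculation; the level B3LYP-D3(BJ)/def2-SVP and electronic energy are common to the four reaction energies; a reaction energy is, for both members, the difference between the separate, relaxed molecules of the two sides, left-hand side subtracted from right-hand side.

The oxazol-2-yl member's reaction energy in the gas phase amounts to -41.5 kcal/mol, the methyl member's to -43.9 kcal/mol; the difference comes to 2.4 kcal/mol, and the lower value belongs to the methyl member.

The oxazol-2-yl member has a reaction energy of -39.7 kcal/mol in a conductor-like polarizable continuum model of toluene, the methyl member one of -42.3 kcal/mol; the difference comes to 2.6 kcal/mol, and the lower value belongs to the methyl member.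

The methyl member's reaction energy less the oxazol-2-yl member's equals the energy of an exchange on paper, in which the methyl member's reaction runs forwards and the oxazol-2-yl member's backwards.

The step from the gas phase to the conductor-like model of toluene changes the reaction energy of the oxazol-2-yl member by +1.8 kcal/mol and that of the methyl member by +1.6 kcal/mol; the difference was -2.4 kcal/mol and becomes -2.6 kcal/mol: a change of 0.2 kcal/mol.

From 376 reactions of this class 480 pairs were formed and counted: a reaction energy shifts by 1.8 kcal/mol in the median, a difference by 0.3 kcal/mol (sizes only); eight in ten differences change by 0.5 kcal/mol at most; ranking is possible in the gas phase for 374 pairs: in the conductor-like model of toluene the ranking comes out the same in 364, opposite in none, too close to call in 10; this pair is part of that count.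

Given a further pair from this class, take the difference as it stands in the gas phase and use that value in the conductor-like model of toluene: eight pairs out of ten stay within 0.5 kcal/mol; in 364 of the 374 ranked pairs the lower member stays the same; single reaction energies are shifted at least twice as much, 1.8 kcal/mol against 0.3 kcal/mol in the median; the accuracy of the continuum model is not what these counts test.

Carried over unchanged, this pair's difference would be off by 0.2 kcal/mol, within the 0.5 kcal/mol allowed; the methyl member stays the lower member, in the gas phase and in the conductor-like model of toluene.

How often such an estimate holds was counted on some computed cases of the class; for further cases it may hold less often.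

Oxidised sulfur needs a larger basis than def2-SVP. With the geometries unchanged, a better level, ωB97M-V/def2-TZVP, gives gas-phase reaction energies of -34.1 kcal/mol for the oxazol-2-yl member and -35.3 kcal/mol for the methyl member.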